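Of the bonds that have to be made and broken in `C[C:5](=[O:8])[N-:2][N+:1]#[C:4]C(F)(F)F>>C[c:5]1[o:8][c:4](C(F)(F)F)[n:1][n:2]1`, there is one to make, C4-O8, and the remaining changes lie between atoms that stay linked from start to finish. The step drawn here, read from left to right, is a ring closure of an N-acyl nitrile imine to a 1,3,4-oxadiazole. The reactant is an open chain of five atoms, O8, C5, N2, N1 and C4, in that order, with a group at each of the two carbons. C5 carries a methyl group, holds O8 by a double bond as the carbonyl group, and is joined to N2 by a single bond. N2 has the formal negative charge and two neighbours, C5 and N1, and it bears no hydrogen. N1 has the formal positive charge and is joined to N2 by a single bond and to C4 by a triple bond. C4 carries the trifluoromethyl group, so its two neighbours are N1 and the carbon of that group. The two formal charges sit on adjacent nitrogens, and the molecule as a whole is neutral. O8 is bonded to C5 alone, and C4 is its partner in the new bond. C4-O8 forms and joins the two ends of the chain, so a ring closes. In the same step C5-O8 drops to a single bond and N2-C5 rises to a double bond. C4-N1 drops to a double bond. N1-N2 is drawn as a single bond on both sides of the arrow. The product is a neutral five-membered ring of C5, O8, C4, N1 and N2 in which O8 now bears two carbons, C5 and C4, each nitrogen bears no formal charge, and the methyl and trifluoromethyl groups stay outside the ring on C5 and C4. Both barriers count from the reactant at its lowest located minimum, at B3LYP-D3(BJ)/def2-SVP, with geometries and harmonic frequencies of that level, as an ideal gas at 298.15 K and 1 atm; in this class one molecule passes through the saddle point. From electronic to Gibbs free energy a barrier adds three changes: zero-point energy, thermal enthalpy, and entropy times minus the temperature. A correction of +0.4 kcal/mol leads from 8.5 kcal/mol in electronic energy to 8.9 kcal/mol in free energy. One molecule keeps its translation and nearly all its rotation: the entropy term alone comes to +1.4 kcal/mol. Four in five of 97 counted reactions of the class show a correction from +0.4 kcal/mol to +1.4 kcal/mol, median +0.8 kcal/mol; here it lies at the lower end of that range. A margin of 0.6 kcal/mol around the electronic barrier plus 0.8 kcal/mol took in at least four in five of these reactions: keep it for a further reaction. Here: 9.3 kcal/mol by the sum, 8.9 kcal/mol by the calculation: 0.4 kcal/mol apart, inside the margin.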